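Which bonds have to be made and broken in `C[C:1]#[N+:9][N-:4][C:2](c1cccc(C(F)(F)F)c1)=[O:8]>>C[c:1]1[n:9][n:4][c:2](-c2cccc(C(F)(F)F)c2)[o:8]1`, and what sits at the reacting atoms?

The step drawn here, read from left to right, is a ring closure of an N-acyl nitrile imine to a 1,3,4-oxadiazole.

One bond has to be made: C1-O8 forms. No bond has to be broken outright: every link of the reactant's chain stays in place, and three bonds change their order in the same step. C1-N9, a triple bond in the reactant, drops to a double bond. C2-O8, the carbonyl bond, drops to a single bond. N4-C2, a single bond in the reactant, rises to a double bond. The nitrogen-nitrogen bond is drawn single on both sides.

The reactant is an open molecule whose reacting atoms form a chain of five, in the sequence C1, N9, N4, C2, O8. At one end stands C1, which bears a methyl group and is triply bonded to N9. N9 carries a positive formal charge, and N4, its neighbour, a negative one; neither nitrogen bears a hydrogen. N4 is joined to C2, the carbon of a carbonyl group, and the oxygen of that group, O8, is the other end of the chain. Besides N4 and O8, C2 carries a benzene ring, and that ring bears a trifluoromethyl group meta to the link with C2. No bond of the methyl group, the benzene ring or the trifluoromethyl group changes. C1 and O8 are the two ends of the chain, so joining them closes a ring.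

The product holds a new five-membered ring of two carbons, two nitrogens and one oxygen, and as drawn it has no formal charges. In it, O8 bridges C1 and C2, C1 bears the methyl group, C2 bears the substituted benzene ring, and N9 and N4 stand side by side with no substituent.

Both barriers count from the reactant at its lowest located minimum, at B3LYP-D3(BJ)/def2-SVP in the gas phase, with geometries and harmonic frequencies of that level; in this class one molecule passes through the saddle point. Added here is the change in zero-point energy, the energy that a molecule's vibrations keep even at absolute zero. A correction of -0.6 kcal/mol leads from 7.3 kcal/mol in electronic energy to 6.7 kcal/mol with zero-point energy. 97 reactions counted for the class: a median correction of -0.4 kcal/mol, four in five between -0.5 kcal/mol and -0.3 kcal/mol. Among these reactions a correction of -0.4 kcal/mol brought the electronic barrier to the one with zero-point energy, within a margin of 0.1 kcal/mol, in at least four cases in five. Here: 6.9 kcal/mol with the median correction, 6.7 kcal/mol by the calculation: 0.2 kcal/mol apart, outside the margin.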